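`Fc1cc(F)cc([C:1](=[O:3])[N-:4][N+:7]#[C:8]c2ccccc2)c1`

Exam question: for the step drawn below, trace the path from reactant to product, and say where the transition state lies and how high the barrier is.

The bond to be made is C8-O3, and the drawing shows no bond breaking. The reaction as drawn is `Fc1cc(F)cc([C:1](=[O:3])[N-:4][N+:7]#[C:8]c2ccccc2)c1>>Fc1cc(F)cc(-[c:1]2[o:3][c:8](-c3ccccc3)[n:7][n:4]2)c1`. The step drawn here, read from left to right, is a ring closure of an N-acyl nitrile imine to a 1,3,4-oxadiazole.

Reading the reactant atom by atom, C8 bears the phenyl group and is triply bonded to N7. N7 is joined to N4, and N4 is joined to C1. C1 bears the carbonyl oxygen O3 and the aromatic ring with its two fluorine atoms. N7 carries a formal positive charge and N4 a formal negative charge. The chain therefore runs O3, C1, N4, N7, C8, and its two ends are the atoms that join, so a ring closes. The ring of the drawn product has five atoms. In that product O3 bridges C1 and C8, C8 still bears the phenyl group, and C1 still bears the fluorinated ring.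

Three drawn bonds of the chain also look different on the two sides. C8-N7 is triple on the left and a ring bond on the right. C1-O3 is double on the left and a ring bond on the right. N4-C1 is single on the left and a ring bond on the right.

To follow the path, two conventions are needed. What follows is electronic energy at B3LYP-D3(BJ)/def2-SVP in the gas phase wherever nothing else is named, with each barrier counted from the minimum at the reactant end of the path. Charges are IAO charges and bond orders are Wiberg bond orders in the IAO basis.

The bond to watch is C8-O3. At 25% of the stretch of the path in which the bonds change the electronic energy at B3LYP-D3(BJ)/def2-SVP in the gas phase is 6.7 kcal/mol above the minimum at the reactant end of the path, with C8-O3 at 2.35 Å (bond order 0.19).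

Where does the transition state lie? The transition state lies at 30% of the stretch of the path in which the bonds change. Judged by how far the bond changes have come, the transition state is early.

How high is the barrier? The calculation finds a barrier of 6.8 kcal/mol in electronic energy above the minimum at the reactant end of the path at B3LYP-D3(BJ)/def2-SVP in the gas phase. Beside it stands a barrier of 5.4 kcal/mol in electronic energy above the minimum at the reactant end of the path at ωB97M-V/def2-TZVP//B3LYP-D3(BJ)/def2-SVP in the gas phase.

How many kinds of change the bonds pass through is a plain matter here: along the path the bonds change in one stage.

At what point of the stretch does C8-O3 reach the midpoint of its change? C8-O3 is half changed at 63% of the stretch of the path in which the bonds change.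

Look again at C8-O3, now between the atoms O3 and C8 of the forming ring. At 97% of the stretch of the path in which the bonds change the electronic energy at B3LYP-D3(BJ)/def2-SVP in the gas phase is 19.7 kcal/mol below the minimum at the reactant end of the path, with C8-O3 at 1.46 Å (bond order 1.00).

At 97% of that stretch the path is not yet at its end: the energy there lies 11.5 kcal/mol above the minimum at the product end of the path. The step has a reaction energy of -31.2 kcal/mol in electronic energy between the minima at the two ends of the path at B3LYP-D3(BJ)/def2-SVP in the gas phase. On the same geometries the more reliable ωB97M-V/def2-TZVP gives this step a reaction energy of -39.5 kcal/mol.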